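`OC[C@H]1O[C@@H](S[C@@H]2C[C:3](=[O:1])[C@@H]3OC[C@H]2O3)[C@H]([OH:9])[C@@H](O)[C@@H]1O.[IrH+:8]<-1<-2<-3<-4<-5(<-[cH]6[cH]4[cH-]3[cH]1[cH]62)[N:5](S(=O)(=[O:6])c1ccc(cc1)C)CC[NH2:7]5`

On both sides of the step, sulfur links the sugar ring to the bicyclic acetal frame, and the sulfonyl group stays on N5: `OC[C@H]1O[C@@H](S[C@@H]2C[C:3](=[O:1])[C@@H]3OC[C@H]2O3)[C@H]([OH:9])[C@@H](O)[C@@H]1O.[IrH+:8]<-1<-2<-3<-4<-5(<-[cH]6[cH]4[cH-]3[cH]1[cH]62)[N:5](S(=O)(=[O:6])c1ccc(cc1)C)CC[NH2:7]5>>OC[C@H]1O[C@@H](S[C@@H]2C[C@H:3]([OH:1])[C@@H]3OC[C@H]2O3)[C@H]([OH:9])[C@@H](O)[C@@H]1O.[Ir+:8]1<-2<-3<-4<-5(<-[cH]6[cH]2[cH-]3[cH]5[cH]46)[NH:7]CC[N:5]1S(c1ccc(C)cc1)(=O)=[O:6]`. The step is a transfer of two hydrogens, one from iridium and one from nitrogen, to a carbonyl group. As the drawing has it, C3-H8 and O1-H7 form while Ir8-H8 and N7-H7 break. OrbMol v2 (a neural network potential) gave energies and structures. At the start Ir8 holds cyclopentadienyl and a tosylated ethylenediamine, and the charges drawn on the metal and on its ring cancel, and the complex is neutral. Both N5 and N7 bond to Ir8, hydride H8 sits on Ir8, and H7 sits on N7. The ketone carbon C3 lies in the bicyclic frame, beside the carbon that carries both acetal oxygens. The two molecules form one complex at the start and at the end.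

The forecaster saw the structures, the type of step, the method and a remark on the start, and no number. The forecaster took the metal hydride as the hydridic partner and the nitrogen proton as the acidic one, and pictured a concerted, ring-like passage with the carbonyl staying off the metal, hydride leading and proton lagging, as the hydrogen bond from N7-H7 to O1 already polarised the carbonyl. It judged C3 fairly electrophilic, activated by the electron-withdrawing oxygens of the neighbouring acetal carbon, and saw the rigid bicyclic frame as accessible despite some crowding from the thioglycoside. The hydrogen bond from the sugar hydroxyl to sulfonyl oxygen O6 seemed to stabilise start and saddle about equally, with perhaps some help for the product, where the amido nitrogen and sulfonyl group carried more charge. The plain cyclopentadienyl ring donated less than a permethylated one and iridium-hydrogen bonds were strong, yet it settled on a modest barrier, the pre-organised, hydrogen-bonded start lying low in the gas phase. It reasoned that donation from nitrogen to metal helped the amido product and that losing the ketone offset the cost of losing the metal hydride, which pointed to a step slightly uphill. At the saddle it pictured the hydride only moderately stretched from iridium and still far from C3.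

The calculation gives this picture: at the transition state the hydride lies nearer to carbon than to the metal but still bridges both, and the proton is on the move. Ir8-H8 passes from 1.59 Å at the start to 1.85 Å at the saddle point, and the guess for Ir8-H8 in the transition state, 1.75 Å, lay 0.10 Å too short. C3-H8 moves from 1.22 Å at the transition state to 1.10 Å at the end, and the forecast of 1.55 Å for C3-H8 at the saddle turned out 0.33 Å too long. N7-H7 moves from 1.02 Å at the start to 1.22 Å in the transition structure, and the angle N7-H7-O1 measures 165° in the transition state. The angle Ir8-H8-C3 measures 155° at the saddle point. The ketone has become a secondary alcohol at C3, and N7 remains on Ir8 as an amido nitrogen. No length is given for O1-H7 in the transition state, where the method is less certain, while at the end O1-H7 stands at 0.97 Å. O1-C3 runs from 1.21 Å through 1.32 Å in the transition state to 1.41 Å. Ir8-N7 moves from 2.14 Å through 2.09 Å in the transition structure to 1.93 Å, and at the start Ir8-N5 is 2.12 Å, at the transition state 2.09 Å, at the end 2.03 Å. At the transition state the contact H9···O6 is 2.0 Å; it is 1.8 Å at the start and 1.9 Å at the end. OrbMol v2 imitates ωB97M-V/def2-TZVPD, and a small network trained at this level on like steps corrected its electronic energies. The electronic energies contain no zero-point energy, while a hydrogen moves in this step. Barriers count from the starting minimum, as gas-phase electronic energy. Crossing the saddle point costs a 24.0 kcal/mol barrier. The start is one located arrangement of the partners, in one conformer, which need not be the lowest. The guess for the barrier, 10.0 kcal/mol, proved 14.0 kcal/mol too low. The end lies 3.2 kcal/mol above the start, and for the end minus the start the guess came to 2.0 kcal/mol, 1.2 kcal/mol too low. The end faces a return barrier of 20.8 kcal/mol. The remaining steps of the cycle were not computed.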